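Read as drawn, `c1(c(Br)ccc([c:9]1)-c1nn(C2Cc3ccccc3C2)c2c1c(N)ncn2)OC[CH:1]=[CH2:7]>>c1(c2c(n(n1)C1Cc3c(cccc3)C1)ncnc2N)-c1ccc(Br)c2OC[CH:1][CH2:7][c:9]12` carries its radical centre on the aryl carbon C9, which bears no substituent. One ring neighbour of C9 holds the allyloxy oxygen and the other holds the fused nitrogen heterocycle, while bromine sits on the ring carbon next to the oxygen-bearing carbon. The amino group and the indane-derived ring stand on the heterocycle, several bonds from C9. The allyl chain runs from the oxygen through a methylene group to C1, which is joined by a double bond to the terminal methylene carbon C7. In kind, the step is a six-membered ring closure by an aryl radical on an allyl group. One bond forms, C7-C9, and C7-C1 becomes a single bond. The new ring holds C9, C7, C1, the oxygen-bound methylene carbon, the oxygen and the oxygen-bearing aryl carbon, and the product has its unpaired electron on C1. How far apart are C7 and C9 in the transition structure, and how far has the double bond stretched there? The calculation places C7-C9 at 2.37 Å in the transition state, with C7-C1 of length 1.34 Å at the transition state. The double bond of the allyl group appears as C7-C1 at 1.32 Å in the path's first minimum. The closed ring appears with C7-C9 of length 1.51 Å at the path's end and C7-C1 at 1.49 Å in the path's last minimum. How high does the barrier lie, and where does the step finish? OrbMol v2 (a neural network potential) yielded both energies and geometries. For the energies, gas-phase free energy (298 K and 1 atm, Grimme's treatment of low modes) is meant, measured from the path's first minimum. The closure of the ring has a 5.3 kcal/mol barrier. The step comes out with a reaction energy that comes to -38.4 kcal/mol from start to end of the path. The path was traced from one starting conformer. The potential approximates ωB97M-V with def2-TZVPD.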